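`[H]/N=C1\[C-:6](C)[C@@H:4](O)[N+:5]1=[O:8]`

C4-N5 and C6-C4 are the bonds to be changed in `[H]/N=C1\[C-:6](C)[C@@H:4](O)[N+:5]1=[O:8]>>[H]/N=C(\[C:6](C)=[CH:4]/O)[N:5]=[O:8]`. Sorted by what happens to the bonds, this step stands with steps that start from one molecule, from a public data set, recomputed alike, in which likewise a carbon-nitrogen bond breaks and a carbon-carbon single bond becomes a double bond. The class takes in which changing bonds share an atom and leaves out all else in a structure; in size the members go up to 10 non-hydrogen atoms. The reactant is a four-membered ring of C4, N5, C6 and one unlabelled carbon. It is neutral overall and drawn with two formal charges: minus on C6 and plus on N5. The unlabelled ring carbon is joined to C6 and N5 and bears an exocyclic imine group whose nitrogen carries one hydrogen. C6, the carbanionic centre, bears a methyl group and is joined to C4. C4 is a stereocentre with a hydroxyl group and one hydrogen. N5 bears O8 through a double bond outside the ring. In the step C4-N5 breaks, and the ring is lost. C6-C4 rises to a double bond. The product is an open chain and carries no formal charges. Its new feature is the double bond between C6, with the methyl group, and C4, with the hydroxyl group and one hydrogen, which makes an enol unit with no stereocentre at C4. N5, now a neutral two-coordinate nitrogen, forms a nitroso group with O8 on the unlabelled carbon. On geometries from B3LYP-D3(BJ)/def2-SVP throughout: electronic energies in the gas phase, with barriers from the minimum at the reactant end of the path. -0.3 kcal/mol: by so much this step's barrier moves from B3LYP/def2-SVP, 9.9 kcal/mol, to B3LYP-D3(BJ)/def2-SVP, 9.6 kcal/mol. That move has a median of +0.2 kcal/mol in its class (87 steps computed alike) and runs from -0.1 kcal/mol to +0.5 kcal/mol in eight of ten: this step lies under the lower end of that span. The class's median move is small, +0.2 kcal/mol, so it is the allowance that counts; what carries over to a next step computed alike is the barrier at B3LYP/def2-SVP plus the class's median, with an allowance of 0.3 kcal/mol, as an estimate of the barrier at B3LYP-D3(BJ)/def2-SVP: of the steps counted, eight of ten or more bear that out. Taken as it is, this step's barrier at B3LYP/def2-SVP misses the one at B3LYP-D3(BJ)/def2-SVP by 0.3 kcal/mol; the class's median added gives a sum of 10.1 kcal/mol, 0.5 kcal/mol away: outside the allowance; on this step the median added makes the miss larger, not smaller. This step is one of the 87 steps counted.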